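`CS[C:8]([O:3][C@@H:4](CCOC(C)=O)[CH2:5]C)=[S:6]`

Reading the drawing first. C4 is a secondary carbon that bears O3, C5 and a chain ending in an acetate ester. The ester group stands two carbons away from C4. C5 bears a methyl group and H5. C8 bears O3, the thiocarbonyl sulfur S6 and a methylthio group.

The step as drawn: `CS[C:8]([O:3][C@@H:4](CCOC(C)=O)[CH2:5]C)=[S:6]>>CC(=O)OCC/[CH:4]=[CH:5]\C.CS[C:8](=[O:3])[SH:6]`.

The step drawn here, read from left to right, is a Chugaev elimination.

H5-S6 forms, while H5-C5 and C4-O3 break. C5-C4 rises to a double bond, O3-C8 rises to a double bond and C8-S6 drops to a single bond. The reacting atoms form a ring of six atoms at the transition state.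

The forecaster reasoned that hydrogen transfer and carbon-oxygen cleavage would run together through one cyclic transition state. The forecaster argued that the methylthio group should make S6 a soft and fairly basic acceptor for the hydrogen. It expected the barrier to pay for breaking a carbon-hydrogen bond and a carbon-oxygen bond in one motion, with the developing pi bond and the new carbonyl paying back only part. For the reaction energy, the forecaster reasoned that the new carbonyl and the sulfur-hydrogen bond would roughly offset the lost carbon-oxygen and carbon-hydrogen bonds. The new pi bond should then tip the balance downhill.

A note for later: what follows is electronic energy at ωB97M-V/def2-TZVP on geometries from B3LYP-D3(BJ)/def2-SVP in the gas phase, with each barrier counted from the reactant at its lowest located minimum, wherever nothing else is named.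

The calculation has a 41.9 kcal/mol barrier in electronic energy above the reactant at its lowest located minimum at ωB97M-V/def2-TZVP//B3LYP-D3(BJ)/def2-SVP in the gas phase. The blind forecast of 36.0 kcal/mol for the barrier in electronic energy above the reactant at its lowest located minimum at ωB97M-V/def2-TZVP//B3LYP-D3(BJ)/def2-SVP in the gas phase came out 5.9 kcal/mol too low.

Now the ladder of energy kinds. The first rung shows a 37.4 kcal/mol barrier in electronic energy with zero-point energy above the reactant at its lowest located minimum at ωB97M-V/def2-TZVP//B3LYP-D3(BJ)/def2-SVP in the gas phase. Next comes a 37.5 kcal/mol barrier in enthalpy above the reactant at its lowest located minimum at ωB97M-V/def2-TZVP//B3LYP-D3(BJ)/def2-SVP in the gas phase. The rung after that holds a 36.9 kcal/mol barrier in free energy (harmonic, 1 atm) above the reactant at its lowest located minimum at ωB97M-V/def2-TZVP//B3LYP-D3(BJ)/def2-SVP in the gas phase. Changing the treatment of the low modes gives a 37.0 kcal/mol barrier in free energy (low modes after Grimme, 1 atm) above the reactant at its lowest located minimum at ωB97M-V/def2-TZVP//B3LYP-D3(BJ)/def2-SVP in the gas phase. The standard state of a free energy for dissolved species is a fixed reference concentration, conventionally unit molarity, in place of a reference gas pressure. On that footing the step shows a 36.9 kcal/mol barrier in free energy (harmonic, 1 M) above the reactant at its lowest located minimum at ωB97M-V/def2-TZVP//B3LYP-D3(BJ)/def2-SVP in the gas phase. The last rung is a 37.0 kcal/mol barrier in free energy (low modes after Grimme, 1 M) above the reactant at its lowest located minimum at ωB97M-V/def2-TZVP//B3LYP-D3(BJ)/def2-SVP in the gas phase.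

Now the same structures under other methods. On the geometries optimised at B3LYP-D3(BJ)/def2-SVP, the saddle point's and those of the minima on both sides, the barrier in electronic energy above the reactant at its lowest located minimum in the gas phase comes to 36.5 kcal/mol at B3LYP-D3(BJ)/def2-SVP, 34.3 kcal/mol at B3LYP-D3(BJ)/def2-TZVP, 39.1 kcal/mol at PBE0-D3(BJ)/def2-SVP, 37.5 kcal/mol at PBE0-D3(BJ)/def2-TZVP and 41.9 kcal/mol at ωB97M-V/def2-TZVP. Taking the shifts one at a time, set against B3LYP-D3(BJ)/def2-SVP, B3LYP-D3(BJ)/def2-TZVP//B3LYP-D3(BJ)/def2-SVP lowers the barrier, counted from the reactant at its lowest located minimum, by 2.2 kcal/mol; both barriers are in electronic energy in the gas phase. For the other functional, set against B3LYP-D3(BJ)/def2-SVP, PBE0-D3(BJ)/def2-SVP//B3LYP-D3(BJ)/def2-SVP raises the barrier, counted from the reactant at its lowest located minimum, by 2.6 kcal/mol; both barriers are in electronic energy in the gas phase. Last of these, set against B3LYP-D3(BJ)/def2-SVP, PBE0-D3(BJ)/def2-TZVP//B3LYP-D3(BJ)/def2-SVP moves the barrier, counted from the reactant at its lowest located minimum, by 1.0 kcal/mol: the two values count as about the same; both barriers are in electronic energy in the gas phase.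

Solvent comes at the end of the list. Going from the gas phase to a conductor-like polarizable continuum model of acetonitrile at B3LYP-D3(BJ)/def2-SVP, in electronic energy, lowers the barrier, counted from the reactant at its lowest located minimum, by 1.8 kcal/mol. Beside that, going from the gas phase to the SMD (solvation model based on density) continuum model of acetonitrile at B3LYP-D3(BJ)/def2-SVP, in electronic energy, lowers the barrier, counted from the reactant at its lowest located minimum, by 1.9 kcal/mol.

Now where the step leads. The path ends with a reaction energy that comes to 7.1 kcal/mol in electronic energy between the minima at the two ends of the path at ωB97M-V/def2-TZVP//B3LYP-D3(BJ)/def2-SVP in the gas phase. The geometry's own method has a reaction energy that comes to 6.6 kcal/mol in electronic energy between the minima at the two ends of the path at B3LYP-D3(BJ)/def2-SVP in the gas phase. Full separation brings a reaction energy that comes to 14.3 kcal/mol in electronic energy between the separate, relaxed molecules of the two sides at ωB97M-V/def2-TZVP//B3LYP-D3(BJ)/def2-SVP in the gas phase. The blind forecast of -4.0 kcal/mol for the reaction energy in electronic energy between the separate, relaxed molecules of the two sides at ωB97M-V/def2-TZVP//B3LYP-D3(BJ)/def2-SVP in the gas phase came out 18.3 kcal/mol too low.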